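`C=[C:2]=[CH:3][CH:1](C)[C:5](C)(C)[CH3:9]`

C1 carries a methyl group, a hydrogen and a tert-butyl group whose central carbon is C5, and its remaining bond runs to C3, a terminal carbon of an allene unit: `C=[C:2]=[CH:3][CH:1](C)[C:5](C)(C)[CH3:9]>>C[C:5](C)=[CH2:9].C=[CH:2]/[CH:3]=[CH:1]/C`. A carbon-hydrogen bond forms, a carbon-carbon bond breaks, a carbon-hydrogen bond breaks, two carbon-carbon single bonds become double bonds and a carbon-carbon double bond becomes a single bond: this step and the other members of its class, steps that start from one molecule, taken from two public data sets and computed anew, share this pattern of bonds. The sorting looks at the changing bonds and at which of them share an atom, at nothing beyond in the molecule; the members hold up to 10 non-hydrogen atoms. The reactant `C=[C:2]=[CH:3][CH:1](C)[C:5](C)(C)[CH3:9]` is an allene with one branched alkyl chain on C3. C2 is the central carbon of the allene, doubly bonded to C3 on one side and to an unlabelled terminal methylene on the other. C5 carries two methyl groups beside C9, and C9 is the third methyl carbon of the tert-butyl group, with H9 as one of its three hydrogens. The C9-H9 bond breaks and the C2-H9 bond forms. C5-C1, the bond that joins the tert-butyl group to the chain, breaks. C5-C9 rises to a double bond, C1-C3 rises to a double bond, and C3-C2 drops to a single bond. At the saddle point the reacting atoms H9, C2, C3, C1, C5 and C9 form a ring of six atoms. One molecule gives two: isobutene, `[CH2:9]=[C:5](C)C`, with C5 and C9 as its alkene carbons, and the diene `C=[CH:2]/[CH:3]=[CH:1]/C`, with the former H9 now on C2 and its new double bond between C1 and C3 drawn trans. The geometries come from B3LYP-D3(BJ)/def2-SVP; the barriers, electronic energies in the gas phase, count from the minimum at the reactant end of the path. The barrier of this step: 51.1 kcal/mol at B3LYP/def2-SVP; 50.1 kcal/mol at B3LYP-D3(BJ)/def2-SVP; the move, -1.0 kcal/mol. Its class, 50 steps computed alike, has a median of -1.0 kcal/mol for that change, with eight of ten from -1.5 kcal/mol to -0.2 kcal/mol: this step lies inside that span. Take the barrier at B3LYP/def2-SVP of a next step computed alike and add the median of its class; the barrier at B3LYP-D3(BJ)/def2-SVP should lie within 0.8 kcal/mol of that: the sum lay that near in eight of ten or more of the steps counted. If nothing is added, this step's barrier at B3LYP/def2-SVP is 1.0 kcal/mol off the one at B3LYP-D3(BJ)/def2-SVP; adding the median gives 50.1 kcal/mol and leaves 0.0 kcal/mol: within the allowance. This step is one of the 50 steps counted. On the same geometries the more reliable ωB97M-V/def2-TZVP gives this step a barrier of 59.4 kcal/mol.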